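Which bonds change in `[H]/[N:5]=[CH:6]/C(=O)O.C[CH2:7][CH2:1][OH:9]>>[O:9]=[CH2:1].C[CH2:7][CH:6](C(=O)O)[NH2:5]`, and what happens to its barrier when the method of calculation changes?

Let us start with the bonds that have to be made and broken: C7-C6 forms, H9-N5 forms, C1-C7 breaks and O9-H9 breaks. A class means here the same pattern of bonds that form, break or change their order, between the same elements; its members are steps of two public data sets, computed anew.

Now take the two molecules one at a time. One partner is an imine of glyoxylic acid. Its nitrogen, N5, carries a hydrogen of its own and is double-bonded to C6, and C6 carries one hydrogen and a carboxylic acid group. The other partner is propanol, an unbranched chain of three carbons with the hydroxyl group at its end. C7 is a methylene carbon bearing the methyl group, C1 is a methylene carbon bearing O9, and O9 bears H9.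

Two further bonds change their order: C1-O9 rises to a double bond, and C6-N5 drops to a single bond. It helps to read the alcohol as two parts that travel separately. The ethyl group, which is the methyl group with C7, leaves C1 and lands on C6, so a carbon-carbon bond is exchanged for another. The hydroxyl hydrogen H9 leaves O9 and lands on N5. At the saddle point the reacting atoms form a ring of six atoms: C7, C6, N5, H9, O9 and C1.

Two molecules come out of the step. C1 and O9 are now formaldehyde, with C1 keeping its two hydrogens. In the amino acid, C6 bears the ethyl group through the new bond to C7, beside its hydrogen and its carboxylic acid group, and N5 is an amino nitrogen with two hydrogens, the former H9 among them.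

Barriers from the separated molecules, in electronic energy, in the gas phase, on geometries optimised at B3LYP-D3(BJ)/def2-SVP. 65.8 kcal/mol at M06-2X/def2-TZVP, 67.4 kcal/mol at ωB97M-V/def2-TZVP: this step's barrier moves by +1.6 kcal/mol between the two. For that change the class's median is +0.6 kcal/mol over 130 steps computed alike; eight of ten lie between -0.6 kcal/mol and +1.4 kcal/mol; this step lies over the upper end of that span. In eight of ten or more of these steps the class's median, added to the barrier at M06-2X/def2-TZVP, gave the barrier at ωB97M-V/def2-TZVP to within 1.2 kcal/mol: on a next step of the class computed alike allow for that much. For this step the sum is 66.4 kcal/mol and the barrier at ωB97M-V/def2-TZVP 67.4 kcal/mol: 1.0 kcal/mol apart, within the allowance; that allowance is the span's longer side: a step can lie beyond the nearer end of the span and within the allowance; without the median added the miss is 1.6 kcal/mol; this step is one of the 130 steps counted.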